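`C/[N:4]=[CH:6]/[CH:8]=[CH:1]\[O:2][Si:9](C)(C)c1ccoc1`

Three carbon groups sit on silicon Si9 in the reactant: two methyl groups and a five-membered furan ring, joined through one of its ring carbons. The fourth bond of Si9 runs to O2, and O2 is one end of an open chain of five atoms, O2, C1, C8, C6 and N4, whose other end, N4, carries a methyl group. Each of the carbons C1, C8 and C6 bears one hydrogen. The step as drawn is `C/[N:4]=[CH:6]/[CH:8]=[CH:1]\[O:2][Si:9](C)(C)c1ccoc1>>C[N:4](/[CH:6]=[CH:8]\[CH:1]=[O:2])[Si:9](C)(C)c1ccoc1`. As drawn, from left to right, this step is a 1,5-shift of a silyl group from oxygen to nitrogen.

Read along the chain, the reactant is an imine at the nitrogen end and a silyl enol ether at the oxygen end. N4 is doubly bonded to C6, C6 singly to C8, C8 doubly to C1, and C1 singly to O2. Across the C8-C1 double bond, C6 and O2 stand cis as drawn. Six bonds differ between the two sides, two at silicon and four within the chain. N4-Si9 forms and O2-Si9 breaks, so silicon passes from O2 to N4 with its two methyl groups and its furan ring still attached. Within the chain, C6-C8 rises to a double bond, C1-O2 rises to a double bond, N4-C6 drops to a single bond and C8-C1 drops to a single bond. No bond of the furan ring appears among the changes. The product has an aldehyde group at C1, with O2 as its carbonyl oxygen, and N4 now bears the methyl group, C6 and Si9 through three single bonds. Across the new C6-C8 double bond, N4 and C1 stand cis as drawn.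

Geometries from B3LYP-D3(BJ)/def2-SVP; on them electronic energies in the gas phase, barriers from the reactant at its lowest located minimum. From B3LYP/def2-SVP to B3LYP-D3(BJ)/def2-SVP this step's barrier goes from 9.4 kcal/mol to 7.6 kcal/mol: by -1.8 kcal/mol. Among the 45 steps of its class computed alike the median move is -1.5 kcal/mol; between -3.9 kcal/mol and -0.8 kcal/mol lie eight of ten: this step lies inside that span. For a next step of this class computed alike: add the class's median to the barrier at B3LYP/def2-SVP and allow for 2.4 kcal/mol: in eight of ten or more of these steps the sum lay that near the barrier at B3LYP-D3(BJ)/def2-SVP. For this step too the sum came within the allowance: 7.9 kcal/mol, 0.3 kcal/mol from its barrier at B3LYP-D3(BJ)/def2-SVP; without the median added the miss is 1.8 kcal/mol; this step is itself among the 45 steps counted.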